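`C/N=[C:8](/C)[C:7](=[C:9](C)C)[NH2:5]`

Start at the reacting atoms of the reactant. C8 carries a methyl group and a double bond to a nitrogen that bears a methyl group of its own. Its neighbour C7 carries the amino group at N5 and a double bond to C9, and C9 carries two methyl groups. The step as drawn is `C/N=[C:8](/C)[C:7](=[C:9](C)C)[NH2:5]>>C/N=[C:8](/C)[C:9](C)(C)[C-:7]=[NH2+:5]`.

Its class: steps of two public data sets, computed anew, in which bonds between the same elements form, break and change their order in the same pattern.

The reactant is an open chain with no ring in it, an imine joined through C7 to an enamine unit, and it carries no formal charges. C7 has no hydrogen; its three neighbours are N5, C8 and C9. The step is a shift of one group between two neighbouring carbons, and four bonds take part. C8-C9 forms and C7-C8 breaks, so the imine carbon C8 leaves C7 for C9, taking its methyl group and its imine nitrogen with it. C7-C9 drops to a single bond and C7-N5 rises to a double bond. The two hydrogens of the amino group stay on N5, and the imine double bond at C8 stands in both drawings. At the saddle point C7, C8 and C9 form a three-membered ring, and C7-N5 stands outside it. In the product, C9 bears four carbons: its two methyl groups, C7 and C8. C7 now has two neighbours, C9 and N5, and is drawn with a formal negative charge, while N5 is drawn with a formal positive charge.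

Gas phase, electronic energies, barriers from the minimum at the reactant end of the path; the geometries come from B3LYP-D3(BJ)/def2-SVP.

64.1 kcal/mol at B3LYP/def2-SVP, 63.7 kcal/mol at B3LYP-D3(BJ)/def2-SVP: this step's barrier moves by -0.4 kcal/mol between the two.

Of its class 116 steps are computed alike: for them that move has a median of -0.1 kcal/mol, and eight of ten lie between -0.6 kcal/mol and +0.3 kcal/mol: this step lies inside that span.

Between B3LYP/def2-SVP and B3LYP-D3(BJ)/def2-SVP the class's median move is small, -0.1 kcal/mol: on a next step of this class computed alike it is the allowance that counts: 0.5 kcal/mol around the barrier at B3LYP/def2-SVP with the median added, as in eight of ten or more of these steps.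

This step's own sum, 64.0 kcal/mol, misses its barrier at B3LYP-D3(BJ)/def2-SVP by 0.3 kcal/mol: within the allowance; without the median added the miss is 0.4 kcal/mol; this step is one of the 116 steps counted.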